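`C/[N:6]=[CH:5]/[C:1]([N+](=O)[O-])=[C:9](/C)[CH3:2]>>C[NH:6]/[CH:5]=[C:1](/[N+](=O)[O-])[C:9](C)=[CH2:2]`

`C/[N:6]=[CH:5]/[C:1](C1CCC1)=[C:9](/C)[CH3:2]>>C[NH:6]/[CH:5]=[C:1](/C1CCC1)[C:9](C)=[CH2:2]`

The two reactions drawn here belong to one class: read from left to right, each is a [1,5] sigmatropic shift of hydrogen from a methyl group, cis to the imine carbon and facing the lone pair of nitrogen, to the nitrogen of a 1-azadiene, giving a dienamine.

The single change between the two structures is the group on C1: a nitro group in the nitro member, a cyclobutyl group in the cyclobutyl member. The nitro group is bound through its nitrogen, which carries a formal positive charge, and one of its oxygens carries a formal negative charge. The cyclobutyl group is a saturated ring of four carbons, bound through one ring carbon.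

Each reactant is an imine: N6 carries a methyl group and is double-bonded to C5, and C5 is single-bonded to C1. C1 is double-bonded to C9, which carries two methyl groups; C2 is the carbon of the one that gives up H2. In both members H2-C2 breaks and H2-N6 forms. Along the chain C2, C9, C1, C5, N6 the drawn bonds change as well: C2-C9 rises to a double bond, C9-C1 drops to a single bond, C1-C5 rises to a double bond and C5-N6 drops to a single bond.

C1 is the middle atom of that chain, two bonds from C2 and two from N6. The changed group is therefore on an atom with two bonds that change order, and it is on neither end of the hydrogen shift. Each product is a dienamine with the former H2 on N6, a methylene end at C2, and the group still on C1.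

At 1.0 kcal/mol or less a gap counts as too close to call; the zero of both barriers is the reactant at its lowest located minimum; no structure is optimised anew for either level: the geometries are those of B3LYP-D3(BJ)/def2-SVP; every barrier below is an electronic energy in the gas phase.

At B3LYP-D3(BJ)/def2-SVP, the nitro member has a barrier of 19.9 kcal/mol and the cyclobutyl member one of 23.8 kcal/mol; the nitro member's is the lower by 3.9 kcal/mol.

At ωB97M-V/def2-TZVP the barrier is 24.5 kcal/mol for the nitro member and 27.7 kcal/mol for the cyclobutyl member, a gap of 3.2 kcal/mol with the nitro member as the lower.

The nitro member's barrier moves by +4.6 kcal/mol from B3LYP-D3(BJ)/def2-SVP to ωB97M-V/def2-TZVP, the cyclobutyl member's by +3.9 kcal/mol; the gap, the cyclobutyl member's barrier less the nitro member's, goes from +3.9 kcal/mol to +3.2 kcal/mol: a move of 0.7 kcal/mol.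

Across 59 counted pairs of 47 reactions in this class, a single barrier moves by a median of 3.9 kcal/mol, the gap of a pair by a median of 0.3 kcal/mol, signs left aside; eight of ten gaps stay within 0.8 kcal/mol; where the gap is called at B3LYP-D3(BJ)/def2-SVP, in 44 pairs, the order holds at ωB97M-V/def2-TZVP in 39, turns in none and is too close to call in 5; this pair is one of those counted.

For a further pair of this class, the estimate of the gap at ωB97M-V/def2-TZVP is the gap at B3LYP-D3(BJ)/def2-SVP, to within 0.8 kcal/mol in eight cases of ten; the barriers themselves move at least twice as far: 3.9 kcal/mol in the median against 0.3 kcal/mol; none of these numbers says how accurate either level is.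

Here the gap moves by 0.7 kcal/mol, which is within the allowance of 0.8 kcal/mol; and the order stands: the lower barrier is the nitro member's at B3LYP-D3(BJ)/def2-SVP and at ωB97M-V/def2-TZVP.

How often such an estimate holds was counted on some computed cases of the class; for further cases it may hold less often.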